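Both reactions run on the same core: a boron carrying two fluorines and an allyl chain, bound to a nitrogen that holds a methylene through a double bond. Here it is with the 4-cyanophenyl group in place: `N#Cc1ccc(C[N+:8]([B-:2](F)(F)[CH2:1][CH:7]=[CH2:6])=[CH2:4])cc1>>N#Cc1ccc(C[N:8]([B:2](F)F)[CH2:4][CH2:6][CH:7]=[CH2:1])cc1`. Reading the atoms off the drawing, B2 carries the chain through C1, with C7 and C6 at its alkene end, and B2 sits on N8, which is double-bonded to C4. C6 bonds to C4, so C6-C4 forms and C1-B2 breaks in the same step. Along the way C6-C7 drops to a single bond, C7-C1 rises to a double bond and N8-C4 drops to a single bond. What comes out is `[CH2:1]=[CH:7][CH2:6][CH2:4][N:8](Cc1ccc(C#N)cc1)[B:2](F)F`, with the chain now on C4 and the boron left with its two fluorines and N8.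

The other reaction differs in one group. A methylene stands on N8, and on that methylene hangs the 4-cyanophenyl ring; in `[CH2:6]=[CH:7][CH2:1][B-:2](F)(F)[N+:8](=[CH2:4])Cc1ccco1` a 2-furyl ring hangs there instead. The change sits further off. The swapped group touches no atom that gains or loses a bond, and one methylene stands between it and N8.

Does a group out there reach the barrier at all? Does it touch the making and breaking of the two bonds? Does the step end any differently?

Take the barrier, the number a synthetic chemist asks for.
For the energies in this comparison, unless the sentence names something else, read every energy as electronic energy at ωB97M-V/def2-TZVP on geometries from B3LYP-D3(BJ)/def2-SVP in the gas phase and every barrier as measured from the reactant at its lowest located minimum. Going by the calculation, from the 2-furyl member to the 4-cyanophenyl member the barrier in electronic energy above the reactant at its lowest located minimum at ωB97M-V/def2-TZVP//B3LYP-D3(BJ)/def2-SVP in the gas phase goes up by 1.4 kcal/mol, from 14.4 kcal/mol to 15.8 kcal/mol.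

Now the transition states. In the 4-cyanophenyl member the reacting atoms form a ring of six atoms, in a boat. In the 2-furyl member they form a ring of six atoms, in a boat. Bond orders are Wiberg bond orders in the IAO basis, at B3LYP-D3(BJ)/def2-SVP. How far has the new bond C6-C4 come in each member, and how far has C1-B2 gone? And how evenly do the two bonds move? The two members are about the same in the mean share of their change in bond order that the two forming and breaking bonds have made, the share of its change in bond order that C6-C4 has made, the share of its change in bond order that C1-B2 has made and the synchronicity, all at the transition state. On the road from reactant to product, the transition state is central in both members.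

Next, the end of the step, with the chain moved over to C4 in each member. The reaction energy in electronic energy between the reactant and the product, each at its lowest located minimum at ωB97M-V/def2-TZVP//B3LYP-D3(BJ)/def2-SVP in the gas phase for the 2-furyl member, -25.7 kcal/mol, and that for the 4-cyanophenyl member, -25.4 kcal/mol, are about the same.

Back to the barrier, with the method behind the geometries: the barrier in electronic energy above the reactant at its lowest located minimum at B3LYP-D3(BJ)/def2-SVP in the gas phase for the 2-furyl member, 10.2 kcal/mol, and that for the 4-cyanophenyl member, 10.9 kcal/mol, are about the same.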